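Two methyl groups sit on the heterodiene in `C[C:5](=[CH2:3])[C:4](C)=[O:7].C1C[CH:6]=[CH:2]O1>>C[C:5]1=[C:4](C)[O:7][C@H:2]2OCC[C@H:6]2[CH2:3]1`: one on C5 and one on C4, while C3 is a bare methylene end and O7 a carbonyl oxygen. The alkene carbons C2 and C6 each carry one hydrogen, and C2 also bears the ring oxygen of its molecule. As drawn, from left to right, this step is a hetero-Diels-Alder reaction of a heterodiene with an alkene.

What are the two molecules? `[CH2:3]=[C:5](C)[C:4](C)=[O:7]` is an unsaturated ketone: C3 and C5 share a double bond, C4 and O7 share a double bond, and the single bond C5-C4 joins the two. `[CH:6]1=[CH:2]OCC1` is a dihydrofuran, a five-membered ring of one oxygen and four carbons, with its double bond C6-C2 held in the ring. C6 is joined to a ring methylene group, C2 to the ring oxygen.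

Which bonds are made? Two bonds form. C3-C6 joins the methylene end of the heterodiene to the alkene carbon next to the ring methylene group, and O7-C2 joins the carbonyl oxygen to the alkene carbon that bears the ring oxygen.

Which bonds change order? C3-C5 drops to a single bond, C4-O7 drops to a single bond, and C6-C2 drops to a single bond. C5-C4 rises to a double bond.

What shape do the reacting atoms take? At the saddle point they form a ring of six atoms, and the transition state is exo.

What is new in the product? `C[C:5]1=[C:4](C)[O:7][C@H:2]2OCC[C@H:6]2[CH2:3]1` holds a new six-membered ring of O7, C2, C6, C3, C5 and C4, fused to the five-membered ring along C6-C2. C2 now bears two oxygens, C6 bears C3, and the two methyl groups stand on the double bond C5-C4.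

Geometries from B3LYP-D3(BJ)/def2-SVP; on them electronic energies in the gas phase, barriers from the separated molecules. Between B3LYP-D3(BJ)/def2-SVP and ωB97M-V/def2-TZVP this step's barrier moves by +7.9 kcal/mol: from 15.3 kcal/mol to 23.2 kcal/mol. Eight of ten of the 153 steps of its class computed alike show a move between +6.2 kcal/mol and +8.0 kcal/mol, with a median of +7.1 kcal/mol: this step lies inside that span. A next step of this class computed alike: its barrier at B3LYP-D3(BJ)/def2-SVP plus the class's median, give or take 0.9 kcal/mol, is what to expect at ωB97M-V/def2-TZVP: it held in eight of ten or more of these steps. On this step itself 15.3 kcal/mol with the median added gives 22.4 kcal/mol, 0.8 kcal/mol from the 23.2 kcal/mol at ωB97M-V/def2-TZVP: within that allowance.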